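`C/[CH:1]=[CH:7]/[CH2:2][CH2:6]/[CH:3]=[CH:4]/C(N)=O>>C[C@@H:1]([CH:7]=[CH2:2])[C@@H:4](C(N)=O)[CH:3]=[CH2:6]`

`C/[CH:1]=[CH:7]/[CH2:2][CH2:6]/[CH:3]=[CH:4]/C1CC1>>C[C@H:1]([CH:7]=[CH2:2])[C@H:4](C1CC1)[CH:3]=[CH2:6]`

As drawn, from left to right, either reaction is a Cope rearrangement.

Same in both: the reacting part is a six-carbon chain, running C1, C7, C2, C6, C3, C4. C1-C7 and C3-C4 are the drawn double bonds at its two ends, with the methylene carbons C2 and C6 between them. A methyl group stands on C1 in each reactant, so each molecule is an open-chain diene. The carbamoyl member and the cyclopropyl member share their bond changes: C1-C4 forms and C2-C6 breaks. C7-C2 rises to a double bond, and so does C6-C3. C1-C7 drops to a single bond, and so does C3-C4. Now the one change in the drawing. The carbamoyl member has a carbamoyl group on C4; the cyclopropyl member has a three-membered carbon ring there, attached through one ring carbon. C4 is one end of the new bond, so the varied group stands directly on a reacting atom. Each product is again an open-chain diene. Its C1 carries the methyl group and the vinyl unit made of C7 and C2; its C4 carries the varied group and the vinyl unit made of C3 and C6. Both of these carbons are stereocentres as drawn.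

Both members' barriers are counted from the reactant at its lowest located minimum; the kind of energy and the level stay the same throughout: electronic energy, at B3LYP-D3(BJ)/def2-SVP; no lower barrier is named where the two lie within 1.0 kcal/mol; each structure is the one optimised in the gas phase, with the solvent model added by a single-point calculation.

The carbamoyl member comes to a barrier of 32.1 kcal/mol in the gas phase, the cyclopropyl member to one of 36.0 kcal/mol; the gap is 3.9 kcal/mol, and the lower barrier is the carbamoyl member's.

In a conductor-like polarizable continuum model of toluene the calculation gives 32.3 kcal/mol for the carbamoyl member and 36.1 kcal/mol for the cyclopropyl member: the two lie 3.8 kcal/mol apart, and the carbamoyl member has the lower barrier.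

From the gas phase to the conductor-like model of toluene the carbamoyl member's barrier moves by +0.2 kcal/mol and the cyclopropyl member's by +0.1 kcal/mol; the gap, the cyclopropyl member's barrier less the carbamoyl member's, goes from +3.9 kcal/mol to +3.8 kcal/mol: a move of 0.1 kcal/mol.

Across 249 counted pairs of 192 reactions in this class, the same change of medium moves a barrier by 0.1 kcal/mol in the median and a pair's gap by 0.1 kcal/mol, sizes without sign; eight of ten gaps move by 0.3 kcal/mol or less; of the 150 pairs whose gap is called in the gas phase, the order in the conductor-like model of toluene is the same in 146, the reverse in none and too close to call in 4; the count takes in this pair too.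

For a further pair of this class, what the gap is in the gas phase serves as the estimate in the conductor-like model of toluene, and eight of ten stay within 0.3 kcal/mol of that; a single barrier moves no further here than a gap: 0.1 kcal/mol in the median against 0.1 kcal/mol; how true the continuum model is lies outside these numbers.

The gap of this pair moves by 0.1 kcal/mol, which lies within the 0.3 kcal/mol that covers eight cases of ten; the pair's order holds: the carbamoyl member has the lower barrier in the gas phase and in the conductor-like model of toluene.

How often such an estimate holds was counted on some computed cases of the class; for further cases it may hold less often.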